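`N#CC[N:2]=[N+:1]=[N-:5].COC(=O)O[CH:8]=[C:4](C)C`

Notes on this one, for later. Two bonds have to be made: N2-C8 and N5-C4 are the new ones. Nothing breaks outright, but N2-N1 drops to a single bond, and C8-C4 drops to a single bond as well. N1-N5 is drawn double on both sides.

The reaction as drawn: `N#CC[N:2]=[N+:1]=[N-:5].COC(=O)O[CH:8]=[C:4](C)C>>COC(=O)O[C@@H:8]1[N:2](CC#N)[N:1]=[N:5][C:4]1(C)C`.

The step drawn here, read from left to right, is a 1,3-dipolar cycloaddition of an azide to an alkene.

Reading the left side, `N#CC[N:2]=[N+:1]=[N-:5]` has a chain of three nitrogens running N2, N1, N5. N1 carries the formal plus charge, N5 the formal minus charge, and N2 carries the cyanomethyl group. In `COC(=O)O[CH:8]=[C:4](C)C`, C8 and C4 share the double bond. C8 holds one hydrogen and the oxygen of the methyl carbonate group, and C4 holds two methyl groups.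

On the right, `COC(=O)O[C@@H:8]1[N:2](CC#N)[N:1]=[N:5][C:4]1(C)C` has N2 bonded to C8 and N5 bonded to C4. That product holds a five-membered ring of three nitrogen atoms and two carbon atoms, and its drawing carries no formal charges. N2 keeps the cyanomethyl group, C8 keeps the carbonate oxygen and its hydrogen, and C4 keeps both methyl groups. The cyano group and the carbonate group are drawn alike on both sides.

Now for the path itself. For the numbers from here on: unless something else is named, barriers are counted from the complex of the two partners and given in electronic energy, in the gas phase, at B3LYP-D3(BJ)/def2-SVP. Also, by bond order is meant the Wiberg bond order in the IAO basis, by charge the IAO charge. The path runs in one stage.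

The atoms to watch are N2 and C8, and N5 and C4. At 3% of the stretch of the path in which the bonds change, the electronic energy at B3LYP-D3(BJ)/def2-SVP in the gas phase is 11.0 kcal/mol above the complex of the two partners, with N2-C8 at 2.53 Å (bond order 0.06), N5-C4 at 2.55 Å (0.06).

Where does the transition state lie? The transition state is reached at 40% of the stretch of the path in which the bonds change.

How far have the two forming bonds come there, going by bond order? The two forming bonds have made 33% of their change in bond order at the transition state, on average: by that measure (under 40% early, over 60% late) it is early; where it lies on the way, in per cent of the stretch, is another measure.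

How high is the transition state? The climb comes out as an 18.8 kcal/mol barrier in electronic energy above the complex of the two partners at B3LYP-D3(BJ)/def2-SVP in the gas phase. Right beside it stands a 23.8 kcal/mol barrier in electronic energy above the complex of the two partners at ωB97M-V/def2-TZVP//B3LYP-D3(BJ)/def2-SVP in the gas phase.

Back to N2-C8 and N5-C4 at that saddle point: at 40% of the stretch of the path in which the bonds change, the electronic energy at B3LYP-D3(BJ)/def2-SVP in the gas phase is 18.8 kcal/mol above the complex of the two partners, with N2-C8 at 2.22 Å (bond order 0.28), N5-C4 at 2.09 Å (0.37).

From the point at 40% of that stretch the energy has 44.5 kcal/mol yet to fall to the minimum at the product end of the path. The calculation gives a -25.7 kcal/mol reaction energy in electronic energy between the minima at the two ends of the path at B3LYP-D3(BJ)/def2-SVP in the gas phase.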